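`C[C:9]1=[C:7](Cl)[O:4][C:8](=[O:1])[C:2]1=[O:10]`

Which bonds change in this step, and how high is its barrier? As drawn, a chlorine on C7 and a methyl group on C9 stand next to the reacting atoms in `C[C:9]1=[C:7](Cl)[O:4][C:8](=[O:1])[C:2]1=[O:10]>>C[C:9]([C:7](Cl)=[O:4])=[C:2]=[O:10].[C-:8]#[O+:1]`. As drawn, from left to right, this step is a loss of carbon monoxide from a furan-2,3-dione to an alpha-oxoketene. The reactant `C[C:9]1=[C:7](Cl)[O:4][C:8](=[O:1])[C:2]1=[O:10]` is a five-membered ring of O4, C7, C9, C2 and C8. C8 bears the carbonyl oxygen O1, C2 bears the carbonyl oxygen O10, and C7 and C9 share the ring's double bond. O4-C8 breaks and C8-C2 breaks, and C8 leaves with O1 as carbon monoxide, `[C-:8]#[O+:1]`. C8-O1 rises to a triple bond. C2-C9 rises to a double bond, C9-C7 drops to a single bond, and O4-C7 rises to a double bond. In `C[C:9](=[C:2]=[O:10])[C:7](=[O:4])Cl`, C2 stands between C9 and O10 in the ketene, and C9 carries the acid chloride carbon C7. The zero of every barrier is the reactant at its lowest located minimum; all barriers rest on electronic energies from B3LYP-D3(BJ)/def2-SVP; no structure was relaxed in a solvent model: each such model acts on the gas-phase geometries as they are. For this step a barrier of 21.7 kcal/mol in the gas phase stands beside one of 23.9 kcal/mol in a conductor-like polarizable continuum model of acetonitrile, and the shift is +2.2 kcal/mol. Among the steps counted for the class, 368 in all, eight of ten shifts lie from +1.8 kcal/mol to +3.7 kcal/mol, around a median of +3.1 kcal/mol; this step, itself counted, lies within that span. When a further step of the class is taken up, the estimate of the barrier in the conductor-like model of acetonitrile is the value in the gas phase plus 3.1 kcal/mol; that estimate has a margin of 1.3 kcal/mol, the span's greatest distance from the median; the margin is as wide as the shift scatters in the class and says nothing of a model's accuracy. For the step at hand, 21.7 kcal/mol plus 3.1 kcal/mol gives 24.8 kcal/mol; the barrier computed in the conductor-like model of acetonitrile is 23.9 kcal/mol, a distance of 0.9 kcal/mol, inside the margin; the barrier in the gas phase, left as it is, lies 2.2 kcal/mol from the value computed in the conductor-like model of acetonitrile.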